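Starting structures: `[H]/[N:9]=[CH:6]/OCC=O` for the first reaction, `O=[C:3]1O[CH:5]=[C:10](O)C[O:7]1` for the second reaction.

The first reaction's molecule is an open chain. N9 carries one hydrogen and is double-bonded to C6. C6 carries H6 and a single bond to an oxygen. That oxygen runs on to a methylene group, and the methylene group runs on to an aldehyde group at the end of the chain. Bonds to hydrogen, counted off the drawing: one on N9, one on C6, two on the methylene carbon, one on the aldehyde carbon, five altogether.

The second reaction's molecule is a six-membered ring. Going round: C3, a ring oxygen, C5, C10, a methylene carbon, O7, and back to C3. C3 also has a carbonyl oxygen outside the ring; bonded to three oxygens, it is the carbon of a cyclic carbonate. C5 carries one hydrogen and is double-bonded to C10. C10 carries a hydroxyl group. Bonds to hydrogen: one on C5, one in the hydroxyl group, two on the methylene carbon, four altogether. There is no nitrogen anywhere.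

Now what changes. Written out in full, the chain's reaction is `[H]/[N:9]=[CH:6]/OCC=O>>O=CC[O+]=[C-:6][NH2:9]`. N9-H6 forms and C6-H6 breaks: H6 leaves C6 and ends up on the neighbouring N9. N9-C6 drops to a single bond. At the end N9 is an amino nitrogen with two hydrogens. C6 has no hydrogen and is drawn with a negative formal charge. The oxygen next to C6 is drawn with a positive formal charge and a double bond to C6. The methylene and aldehyde groups come through untouched. The reacting atoms N9, C6 and H6 form a ring of three at the saddle point.

The second reaction in full is `O=[C:3]1O[CH:5]=[C:10](O)C[O:7]1>>O=[C:3]1O[CH:5]1[C:10]1(O)C[O:7]1`. C3-C5 forms, C10-O7 forms and C3-O7 breaks. C10-C5 drops to a single bond. O7 lets go of the carbonate carbon C3 and attaches to C10, while C3 attaches to C5. The six-membered ring is gone. In its place stand two three-membered rings. One is made of C3, the untouched ring oxygen and C5, with the carbonyl oxygen still on C3. The other is made of C10, the methylene carbon and O7, with the hydroxyl group still on C10. A single bond between C5 and C10 joins the two small rings. The reacting atoms C3, C5, C10 and O7 form a ring of four at the saddle point. All four bonds to hydrogen stand in the product where they stood at the start.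

Alike: each starting molecule has a carbonyl group and a methylene group bonded to oxygen, each keeps all its atoms in one molecule, and each turns a double bond into a single one. Not alike: chain against ring; nitrogen in one, absent in the other; formal charges drawn in the product of the first reaction, absent in the product of the second; one bond forms and one breaks in the first reaction, two form and one breaks in the second; a ring of three reacting atoms against a ring of four.

Read off the lists of changing bonds, in the first reaction a hydrogen is among the atoms whose bonds form or break, in the second reaction none is; both start from one molecule and end as one.

The level is ωB97M-V/def2-TZVP on geometries from B3LYP-D3(BJ)/def2-SVP in the gas phase throughout; each barrier is counted from the minimum at the reactant end of the path. A frequency calculation at B3LYP-D3(BJ)/def2-SVP gives the zero-point and thermal terms; the temperature is 298.15 K. The first reaction's barrier in kcal/mol: electronic energy 81.2; with zero-point energy 77.6; enthalpy 77.6; free energy (harmonic, 1 atm) 77.7; free energy (low modes after Grimme, 1 M) 77.6. The barrier of the second reaction, kind by kind, in kcal/mol: 81.6 (electronic energy), 79.2 (with zero-point energy), 79.0 (enthalpy), 79.9 (free energy, harmonic, 1 atm), 79.7 (free energy, low modes after Grimme, 1 M). From 1 atm to 1 M neither free-energy barrier moves: in each reaction one species becomes one saddle point. What is left of the last step once the standard state is set aside, -0.1 in the first reaction and -0.2 kcal/mol in the second, is the low modes' treatment after Grimme.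

For the hydrogen shift in the chain and the reshuffle of the carbonate ring, the calculation finds that the two barriers, within 1.0 kcal/mol of each other in electronic energy, lie 2.1 kcal/mol apart in free energy (low modes after Grimme, 1 M), the second reaction's the higher. Set beside other shifts of a hydrogen from carbon to nitrogen, the first reaction's zero-point step, -3.6 kcal/mol, lies between the first and the last tenth of the 624 reactions from one molecule, where a hydrogen goes from carbon to nitrogen: median -3.9, first and last tenth -4.9 and -3.1 kcal/mol. With C3, C5, C10 and O7 closing a ring of four reacting atoms, the second reaction's zero-point step, -2.4 kcal/mol, lies between the first and the last tenth of the 2,894 reactions from one molecule with no hydrogen among the atoms whose bonds form or break, whose changing bonds close a ring of four: median -1.9, first and last tenth -3.3 and -0.8 kcal/mol. Computed for the hydrogen transfer and for the reshuffle of carbon and oxygen atoms, zero-point energy shifts the first reaction's barrier by -3.6 and the second reaction's by -2.4 kcal/mol; 1.2 kcal/mol lies between the two steps, and the lower one is the first reaction's. On to the bonds to hydrogen counted off the drawings: the first reaction has five modes above 2,500 cm-1 in the reactant and four at the saddle point; the second has four and four; in both the first count equals the number of bonds to hydrogen atoms. One carbon-hydrogen bond is given up in the chain and all four bonds to hydrogen are kept in the ring; the modes above 2,500 cm-1 move the first reaction's barrier by -4.5 and the second's by -0.3 kcal/mol: the first reaction's part is the lower by 4.2 kcal/mol; all other modes together move the first's by +0.9 and the second's by -2.1 kcal/mol. Pairs built of one hydrogen shift and one rearrangement of carbon and oxygen atoms have been counted too: as in 79 of 100 pairs of this kind, the reaction with a hydrogen among the atoms whose bonds form or break has the lower zero-point step. The modes above 2,500 cm-1 are the stretches of the bonds to hydrogen; in the first reaction the hydrogen whose bond breaks has no such stretch at the saddle point, and that stretch's zero-point energy comes off the barrier.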